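`CCCC[N+:1]([B-:4](F)(F)[CH2:6][CH:7]=[CH2:3])=[CH2:9]`

Begin with the ring, and trace it with me: N1, B4, C6, C7, C3, C9, and back to N1. That makes six atoms. In the reactant, C3 and C9 stand unbonded. Here is the step as drawn: `CCCC[N+:1]([B-:4](F)(F)[CH2:6][CH:7]=[CH2:3])=[CH2:9]>>CCCC[N:1]([B:4](F)F)[CH2:9][CH2:3][CH:7]=[CH2:6]`.

Read the left side. N1 carries a formal plus charge, the butyl group and a double bond to C9. B4 carries a formal minus charge and two fluorines, and it holds C6, the end of a chain whose double bond runs from C7 to C3. Now read the right side. N1 is neutral and bonded to boron, the butyl group and C9, boron keeps its two fluorines, and the chain ends in a methylene, C6.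

What has to change? C3-C9 forms and C6-B4 breaks. C7-C6 rises to a double bond, C3-C7 drops to a single bond and N1-C9 drops to a single bond. The step drawn here, read from left to right, is a transfer of the allyl group from boron to the imine carbon within the adduct of an allylborane with an imine, over a ring of six, giving an aminoborane. At the saddle point, the calculation finds the six atoms of the ring in a boat, roughly as in the boat form of cyclohexane.

How high is the pass between these two structures? And when you quote that height, which kind of energy do you mean, and which level? Unless the sentence names something else, read every energy as electronic energy at ωB97M-V/def2-TZVP on geometries from B3LYP-D3(BJ)/def2-SVP in the gas phase and every barrier as measured from the reactant at its lowest located minimum. On that footing, the step has a barrier of 15.0 kcal/mol above the reactant at its lowest located minimum, in electronic energy at ωB97M-V/def2-TZVP//B3LYP-D3(BJ)/def2-SVP in the gas phase.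

Now walk through the kinds of energy. Next comes zero-point energy, and the step shows a barrier of 14.7 kcal/mol above the reactant at its lowest located minimum, in electronic energy with zero-point energy at ωB97M-V/def2-TZVP//B3LYP-D3(BJ)/def2-SVP in the gas phase. For enthalpy, you get a barrier of 14.2 kcal/mol above the reactant at its lowest located minimum, in enthalpy at ωB97M-V/def2-TZVP//B3LYP-D3(BJ)/def2-SVP in the gas phase. And free energy? The calculation arrives at a barrier of 15.6 kcal/mol above the reactant at its lowest located minimum, in free energy (harmonic, 1 atm) at ωB97M-V/def2-TZVP//B3LYP-D3(BJ)/def2-SVP in the gas phase.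

The treatment of low modes after Grimme gives each vibration an entropy between that of a harmonic oscillator and that of a free rotor, the softer the vibration the closer to the rotor, while zero-point energy and enthalpy stay harmonic. With that treatment, the step has a barrier of 15.4 kcal/mol above the reactant at its lowest located minimum, in free energy (low modes after Grimme, 1 atm) at ωB97M-V/def2-TZVP//B3LYP-D3(BJ)/def2-SVP in the gas phase.

What of the standard state? Change it, and the harmonic treatment shows a barrier of 15.6 kcal/mol above the reactant at its lowest located minimum, in free energy (harmonic, 1 M) at ωB97M-V/def2-TZVP//B3LYP-D3(BJ)/def2-SVP in the gas phase. The low-mode treatment then shows a barrier of 15.4 kcal/mol above the reactant at its lowest located minimum, in free energy (low modes after Grimme, 1 M) at ωB97M-V/def2-TZVP//B3LYP-D3(BJ)/def2-SVP in the gas phase.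

Now keep the geometries and change the level. With the saddle point and the minima on both sides kept as optimised at B3LYP-D3(BJ)/def2-SVP, the barrier in electronic energy above the reactant at its lowest located minimum in the gas phase comes to 11.3 kcal/mol at B3LYP-D3(BJ)/def2-SVP, 13.3 kcal/mol at M06-2X/6-31G(d), 10.1 kcal/mol at PBE0-D3(BJ)/def2-SVP, 14.7 kcal/mol at ωB97X-D/def2-TZVP and 15.0 kcal/mol at ωB97M-V/def2-TZVP. Take each level in turn against the level of the geometries. Here, going from B3LYP-D3(BJ)/def2-SVP to M06-2X/6-31G(d)//B3LYP-D3(BJ)/def2-SVP, in electronic energy in the gas phase, raises the barrier, counted from the reactant at its lowest located minimum, by 2.0 kcal/mol. Next, going from B3LYP-D3(BJ)/def2-SVP to PBE0-D3(BJ)/def2-SVP//B3LYP-D3(BJ)/def2-SVP, in electronic energy in the gas phase, lowers the barrier, counted from the reactant at its lowest located minimum, by 1.2 kcal/mol. Finally, going from B3LYP-D3(BJ)/def2-SVP to ωB97X-D/def2-TZVP//B3LYP-D3(BJ)/def2-SVP, in electronic energy in the gas phase, raises the barrier, counted from the reactant at its lowest located minimum, by 3.4 kcal/mol.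

Where does the step lead? It has a reaction energy of -24.6 kcal/mol between the minima at the two ends of the path, in electronic energy at ωB97M-V/def2-TZVP//B3LYP-D3(BJ)/def2-SVP in the gas phase. It also has a reaction energy of -23.9 kcal/mol between the minima at the two ends of the path, in electronic energy at B3LYP-D3(BJ)/def2-SVP in the gas phase.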